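The bonds to make and break, read off `O=[C:8]([CH:1]=[N+:7]=[N-:5])[CH2:9]Cc1ccc(F)cc1>>[N:5]#[N:7].O=[C:8]=[CH:1][CH2:9]Cc1ccc(F)cc1`: C9-C1 has to form, C9-C8 has to break, and C1-N7 has to break. The step drawn here, read from left to right, is a Wolff rearrangement.

Start at the reactant, a diazo ketone. C8 is the carbonyl carbon: it carries a doubly bonded oxygen and has two carbon neighbours, C1 and C9. C1 is the diazo carbon. It bears one hydrogen and is joined to C8 by a single bond and to N7 by a double bond. N7 carries the formal plus charge, the terminal N5 carries the formal minus charge, and a double bond is drawn between them. No other carbon is bound to nitrogen. C9 is a methylene group. Beyond it stands a second methylene group, attached to a benzene ring with a fluorine para to the chain. Neither that second methylene group nor the ring is on the list of atoms whose bonds change.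

One reactant gives two products, with nothing else on either side. N5 and N7 leave as a nitrogen molecule, joined by a triple bond. The other product is a ketene. C8-C1 rises to a double bond, so C8 now bears two double bonds, one to the oxygen and one to C1. C1 bears its hydrogen and, through the new bond, C9 with the chain. Both products are drawn with no formal charges.

Geometries from B3LYP-D3(BJ)/def2-SVP; on them electronic energies in the gas phase, barriers from the reactant at its lowest located minimum. From B3LYP/def2-SVP to B3LYP-D3(BJ)/def2-SVP this step's barrier goes from 44.1 kcal/mol to 43.3 kcal/mol: by -0.8 kcal/mol. That move has a median of 0.0 kcal/mol in its class (97 steps computed alike) and runs from -0.7 kcal/mol to +0.8 kcal/mol in eight of ten: this step lies under the lower end of that span. The class's median move, 0.0 kcal/mol, is small: what counts on a next step of this class computed alike is the allowance: the barrier at B3LYP/def2-SVP with the median added came within 0.8 kcal/mol of the barrier at B3LYP-D3(BJ)/def2-SVP in eight of ten or more of these steps. For this step the sum is 44.1 kcal/mol and the barrier at B3LYP-D3(BJ)/def2-SVP 43.3 kcal/mol: 0.8 kcal/mol apart, within the allowance. On the same geometries the more reliable ωB97M-V/def2-TZVP gives this step a barrier of 32.9 kcal/mol.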